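I read the drawing before anything else. One member is `[CH:5]#[N+:9][CH2-:2].O=[N+]([O-])c1ccc([C:4]#[CH:7])cc1>>O=[N+]([O-])c1ccc([C:4]2=[CH:7][CH:5]=[N:9][CH2:2]2)cc1`. The other is `[CH:5]#[N+:9][CH2-:2].CC(C)(C)[C:4]#[CH:7]>>CC(C)(C)[C:4]1=[CH:7][CH:5]=[N:9][CH2:2]1`. Both start from `[CH:5]#[N+:9][CH2-:2]`. Its two end atoms are C2 and C5. C2-C4 and C5-C7 are the two new bonds. The product ring has five atoms. The one change sits on C4, an atom that takes a new bond: a 4-nitrophenyl group in one member, a tert-butyl group in the other. The varied group stands directly on a reacting atom. C7 carries a hydrogen in both members.

What would the structures lead one to guess? The forecaster reasoned that C2 would act as a strong nucleophile. The forecaster thought the barrier would depend on how low the empty orbital of the triple bond would lie. A 4-nitrophenyl group should lower that orbital and should take up negative charge in its ring. A tert-butyl group should raise that orbital and should offer no such relief. Its methyl groups should also stand in the way of C2 at C4. The forecaster expected the 4-nitrophenyl member to have the lower barrier and guessed a size for the gap.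

Unless the sentence names something else, read every energy as electronic energy at ωB97M-V/def2-TZVP on geometries from B3LYP-D3(BJ)/def2-SVP in the gas phase and every barrier as measured from the separated molecules. On the order of the two barriers, the blind forecast that the 4-nitrophenyl member would have the lower barrier holds: the barrier in electronic energy above the separated molecules at ωB97M-V/def2-TZVP//B3LYP-D3(BJ)/def2-SVP in the gas phase for the 4-nitrophenyl member, 7.3 kcal/mol, is lower than that for the tert-butyl member, 11.4 kcal/mol. The blind forecast of 5.0 kcal/mol for the gap by which the 4-nitrophenyl member would lie below the other, both barriers taken in electronic energy above the separated molecules at ωB97M-V/def2-TZVP//B3LYP-D3(BJ)/def2-SVP in the gas phase, came out 0.9 kcal/mol too large, which counts as a hit. In the calculation, the barrier in electronic energy above the separated molecules at ωB97M-V/def2-TZVP//B3LYP-D3(BJ)/def2-SVP in the gas phase of the 4-nitrophenyl member lies 4.1 kcal/mol below that of the tert-butyl member.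

Now I go to the transition states, one bond at a time. Charges are IAO charges and bond orders are Wiberg bond orders in the IAO basis, at B3LYP-D3(BJ)/def2-SVP. The group stands on C4. The bond to ask about next is C2-C4. In the optimised structures, C2-C4 at the transition state of the tert-butyl member, 2.57 Å, is shorter than that bond at the transition state of the 4-nitrophenyl member, 2.69 Å. Then I take C5-C7, at the carbon that carries the hydrogen. C5-C7 at the transition state of the tert-butyl member, 2.39 Å, is longer than that bond at the transition state of the 4-nitrophenyl member, 2.28 Å.

Now each member by itself. I begin with the 4-nitrophenyl member. C5-C7 at the transition state of the 4-nitrophenyl member, 2.28 Å, is shorter than C2-C4, 2.69 Å. I turn to the tert-butyl member. C5-C7 at the transition state of the tert-butyl member, 2.39 Å, is shorter than C2-C4, 2.57 Å. On progress in that structure, at the transition state of the tert-butyl member, C5-C7 and C2-C4 are about equally far along. For the pair, the transition state is early in both members.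

Next I check the charges on the two carbons of the triple bond. The charge on C4 at the transition state of the tert-butyl member, -0.09 e, and that at the transition state of the 4-nitrophenyl member, -0.08 e, are about the same. At the other carbon, the charge on C7 at the transition state of the tert-butyl member, -0.24 e, is more negative than that at the transition state of the 4-nitrophenyl member, -0.19 e.

Where does the step end? As computed, the reaction energy in electronic energy between the separate, relaxed molecules of the two sides at ωB97M-V/def2-TZVP//B3LYP-D3(BJ)/def2-SVP in the gas phase for the tert-butyl member, -94.8 kcal/mol, is higher than that for the 4-nitrophenyl member, -96.1 kcal/mol.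

Does the C2-C4 distance at the transition state go along with the barrier in this pair?

In this pair the lower barrier in electronic energy above the separated molecules at ωB97M-V/def2-TZVP//B3LYP-D3(BJ)/def2-SVP in the gas phase goes with the longer C2-C4 distance at the transition state.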